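I read the groups first. `COc1ccc([C:1](=[CH2:5])[CH2:8][Se@@:9](C)=[O:6])cc1>>COc1ccc([C:1]([CH2:5][O:6][Se:9]C)=[CH2:8])cc1` C1 carries an aryl ring with a methoxy group in the para position. C1 also holds two methylene carbons: C5 by a double bond, C8 by a single bond. C8 is bonded to the selenium Se9, and Se9 carries a methyl group and the oxygen O6.

Now I commit to the bond changes. C5-O6 forms. C8-Se9 breaks. C1-C8 rises to a double bond. C5-C1 drops to a single bond. Se9-O6 drops to a single bond. At the transition state the reacting atoms form a ring of five atoms.

The step drawn here, read from left to right, is a [2,3]-sigmatropic rearrangement of an allylic sulfoxide or selenoxide (the Mislow-Evans type).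

What would the structures lead one to expect? The forecaster thought selenium's long, weak bonds to carbon would stretch easily. It reasoned that the polarized oxygen would reach C5 easily. The forecaster expected the aryl group on C1 to help with any positive character there. The forecaster concluded that this cyclic shift should be easy. The forecaster argued that a selenoxide would be a high-energy, dipolar species. It reasoned that trading the selenium-oxygen double bond and a carbon-selenium bond for a selenium-oxygen single bond and a strong carbon-oxygen bond should pay. The forecaster concluded that the step should release energy.

I need my convention now: energies are given in electronic energy at ωB97M-V/def2-TZVP//B3LYP-D3(BJ)/def2-SVP in the gas phase and a barrier is counted from the reactant at its lowest located minimum, unless something else is named. The calculation gives a barrier that comes to 18.4 kcal/mol in electronic energy above the reactant at its lowest located minimum at ωB97M-V/def2-TZVP//B3LYP-D3(BJ)/def2-SVP in the gas phase. The blind forecast of 12.0 kcal/mol for the barrier in electronic energy above the reactant at its lowest located minimum at ωB97M-V/def2-TZVP//B3LYP-D3(BJ)/def2-SVP in the gas phase was 6.4 kcal/mol too low.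

That is one number for one saddle point. I go through the other kinds of energy in turn. Zero-point energy comes first, and I write down a barrier that comes to 17.8 kcal/mol in electronic energy with zero-point energy above the reactant at its lowest located minimum at ωB97M-V/def2-TZVP//B3LYP-D3(BJ)/def2-SVP in the gas phase. Enthalpy is next, with a barrier that comes to 17.4 kcal/mol in enthalpy above the reactant at its lowest located minimum at ωB97M-V/def2-TZVP//B3LYP-D3(BJ)/def2-SVP in the gas phase.

The free energy of activation is the gap in free energy between the saddle point and the reactant, the quantity that enters a rate constant.

I take the harmonic treatment first and note a barrier that comes to 19.6 kcal/mol in free energy (harmonic, 1 atm) above the reactant at its lowest located minimum at ωB97M-V/def2-TZVP//B3LYP-D3(BJ)/def2-SVP in the gas phase. The standard state changes next, which brings a barrier that comes to 19.6 kcal/mol in free energy (harmonic, 1 M) above the reactant at its lowest located minimum at ωB97M-V/def2-TZVP//B3LYP-D3(BJ)/def2-SVP in the gas phase. Now I treat the low modes differently and reach a barrier that comes to 18.8 kcal/mol in free energy (low modes after Grimme, 1 atm) above the reactant at its lowest located minimum at ωB97M-V/def2-TZVP//B3LYP-D3(BJ)/def2-SVP in the gas phase. I change the standard state once more and get a barrier that comes to 18.8 kcal/mol in free energy (low modes after Grimme, 1 M) above the reactant at its lowest located minimum at ωB97M-V/def2-TZVP//B3LYP-D3(BJ)/def2-SVP in the gas phase.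

Next I keep the geometries and change the method. One set of structures, the saddle point and the minima on both sides as optimised at B3LYP-D3(BJ)/def2-SVP, gives a barrier in electronic energy above the reactant at its lowest located minimum in the gas phase of 10.2 kcal/mol at B3LYP-D3(BJ)/def2-SVP, 13.5 kcal/mol at B3LYP-D3(BJ)/def2-TZVP, 13.0 kcal/mol at PBE0-D3(BJ)/def2-SVP, 16.1 kcal/mol at PBE0-D3(BJ)/def2-TZVP and 18.4 kcal/mol at ωB97M-V/def2-TZVP.

I set three of these against the geometry's own level, one at a time. I begin with the basis set: with B3LYP-D3(BJ)/def2-SVP as the reference, B3LYP-D3(BJ)/def2-TZVP//B3LYP-D3(BJ)/def2-SVP gives a barrier, counted from the reactant at its lowest located minimum, that is 3.3 kcal/mol higher, in electronic energy in the gas phase. I swap the functional next: with B3LYP-D3(BJ)/def2-SVP as the reference, PBE0-D3(BJ)/def2-SVP//B3LYP-D3(BJ)/def2-SVP gives a barrier, counted from the reactant at its lowest located minimum, that is 2.8 kcal/mol higher, in electronic energy in the gas phase. Then I change both: with B3LYP-D3(BJ)/def2-SVP as the reference, PBE0-D3(BJ)/def2-TZVP//B3LYP-D3(BJ)/def2-SVP gives a barrier, counted from the reactant at its lowest located minimum, that is 5.9 kcal/mol higher, in electronic energy in the gas phase.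

Where does the step lead? I start with a reaction energy that comes to -19.3 kcal/mol in electronic energy between the minima at the two ends of the path at B3LYP-D3(BJ)/def2-SVP in the gas phase. The path ends with a reaction energy that comes to -14.9 kcal/mol in electronic energy between the minima at the two ends of the path at ωB97M-V/def2-TZVP//B3LYP-D3(BJ)/def2-SVP in the gas phase. I also write down a reaction energy that comes to -13.6 kcal/mol in electronic energy between the reactant and the product, each at its lowest located minimum at ωB97M-V/def2-TZVP//B3LYP-D3(BJ)/def2-SVP in the gas phase. The blind forecast of -14.0 kcal/mol for the reaction energy in electronic energy between the reactant and the product, each at its lowest located minimum at ωB97M-V/def2-TZVP//B3LYP-D3(BJ)/def2-SVP in the gas phase was 0.4 kcal/mol too low, which counts as a hit.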